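How high is the barrier for this step, and how much does the number change from one level of theory to another?

Start with the bonds, because everything else hangs on them. In `N[CH-:4][NH+:2]=[CH2:9].O[CH3:6]>>N[CH2:4][NH:2][CH2:9][CH2:6]O` the new bonds are C4-H6 and C6-C9, and C6-H6 breaks. Look at the partners as drawn. In `[CH2:9]=[NH+:2][CH-:4]N`, C4 carries the amino group and a formal negative charge, N2 carries a formal positive charge, and C9 is a methylene end doubly bonded to N2. In `[CH3:6]O`, C6 carries the hydroxyl group and keeps it. So H6 moves from C6 to C4, and C6 attaches to C9. C9-N2 drops to a single bond. Both formal charges are gone in the product, `N[CH2:4][NH:2][CH2:9][CH2:6]O`, where C6 and C9 form a two-carbon link between N2 and the hydroxyl group. All of this belongs to the same step, and at the saddle point the reacting atoms form a ring of five atoms.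

That saddle point and the minima on both sides were optimised at B3LYP-D3(BJ)/def2-SVP. Every other level here is a single point on those geometries. Two questions are open. How high does the saddle point stand, and what happens to the number when the level changes while the geometries stay?

Unless something else is named, an energy here is an electronic energy at B3LYP-D3(BJ)/def2-SVP in the gas phase, and a barrier is counted from the separated molecules. For the optimised saddle point, the calculation finds a barrier in electronic energy above the separated molecules at B3LYP-D3(BJ)/def2-SVP in the gas phase that comes to 30.5 kcal/mol.

Take next the level that shares its basis set. This single point yields a barrier in electronic energy above the separated molecules at B3LYP/def2-SVP//B3LYP-D3(BJ)/def2-SVP in the gas phase that comes to 34.4 kcal/mol. Going from B3LYP-D3(BJ)/def2-SVP to B3LYP/def2-SVP//B3LYP-D3(BJ)/def2-SVP, in electronic energy in the gas phase, raises the barrier, counted from the separated molecules, by 4.0 kcal/mol.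

Two further levels share a second basis set, and each has its own functional. What do they give? The first single point of this pair yields a barrier in electronic energy above the separated molecules at M06-2X/def2-TZVP//B3LYP-D3(BJ)/def2-SVP in the gas phase that comes to 36.3 kcal/mol. Going from B3LYP-D3(BJ)/def2-SVP to M06-2X/def2-TZVP//B3LYP-D3(BJ)/def2-SVP, in electronic energy in the gas phase, raises the barrier, counted from the separated molecules, by 5.9 kcal/mol. The remaining one yields a barrier in electronic energy above the separated molecules at ωB97M-V/def2-TZVP//B3LYP-D3(BJ)/def2-SVP in the gas phase that comes to 35.4 kcal/mol. Going from B3LYP-D3(BJ)/def2-SVP to ωB97M-V/def2-TZVP//B3LYP-D3(BJ)/def2-SVP, in electronic energy in the gas phase, raises the barrier, counted from the separated molecules, by 4.9 kcal/mol.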